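The groups around the reacting atoms can be read straight off the drawing: `c1nc2n(-c3ccccc3F)c([nH]c2cc1/[NH+:1]=[C:8](\C)c1ccc(F)cc1)=O.c1c[cH:7][c:9]([nH:6]1)C.c1cccc(c1)OP(Oc1ccccc1)(=O)[O-]>>c1c(cc2[nH]c(n(c2n1)-c1ccccc1F)=O)[NH:1][C@@:8](c1ccc(cc1)F)([C@H:7]1[C:9](=[NH+:6]C=C1)C)C.c1ccccc1OP(Oc1ccccc1)(=O)[O-]`. C8 carries a methyl group and a fluorophenyl ring, and it is double-bonded to N1. N1 bears the positive charge, one hydrogen and a fused ring system with a second fluorophenyl ring on it. In the pyrrole, C7 is a ring carbon that bears a hydrogen. Its neighbour C9 carries a methyl group and is bonded to N6, the ring nitrogen. The diphenyl phosphate is drawn the same on both sides of the arrow and bears a negative charge. In kind, the step is an addition of an indole or pyrrole to an iminium ion, with a phosphate beside both.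

As drawn, one bond forms, C8-C7, and none breaks. C8-N1 drops to a single bond, C7-C9 drops to a single bond, and C9-N6 rises to a double bond. In the product the positive charge sits on N6, and N1 is neutral.

How long is the new bond at the transition state? The optimised structure shows C8-C7 at 1.87 Å at the saddle point, beside C8-C7 at 1.61 Å at the path's product end.

How far have the bonds changed at that saddle point? For this question, the Wiberg bond orders stem from GFN2-xTB. The computation yields C8-C7 with a bond order of 0.56 at the transition state and C8-N1 with a bond order of 1.20. In the ring, the same structure has C7-C9 with a bond order of 1.15 and C9-N6 with a bond order of 1.49.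

Now the energies: gas-phase electronic energy is meant, counted from the path's first minimum, save where noted; at the start of the path the molecules lie together as one complex. Energies and geometries come from OrbMol v2, which is a neural network potential. How high is the climb? The computation returns a barrier that comes to 19.2 kcal/mol. And where does the step finish? The product side comes with a reaction energy of 16.8 kcal/mol from start to end of the path, the products lying together as an ion pair. The path was followed from a single initial conformer. The potential was fitted to ωB97M-V with def2-TZVPD. A fit to DFT on related steps raised the energy of the saddle point by four tenths of a kcal/mol.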